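Let us begin at the reactant end of the path, with both partners exactly as drawn: `C/[N+:9]([CH2-:6])=[CH:5]/C.C[C:2](C)=[CH:4][N+](=O)[O-]>>C[N:9]1[CH2:6][C@H:4]([N+](=O)[O-])[C:2](C)(C)[C@@H:5]1C`. The step drawn here, read from left to right, is a 1,3-dipolar cycloaddition of an azomethine ylide to an alkene. Take the left partner on its own, `C/[N+:9]([CH2-:6])=[CH:5]/C`. You see N9 with a positive formal charge and a methyl group of its own. N9 is bonded to C6, a methylene end with a negative formal charge, and it is double-bonded to C5, which bears one hydrogen and a methyl group. Now the right partner, `C[C:2](C)=[CH:4][N+](=O)[O-]`. Here C2 carries two methyl groups and a double bond to C4, and C4 bears the nitro group and one hydrogen.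

Which atoms meet? Read the product side and you find C5 bonded to C2 and C6 bonded to C4. So two bonds form, C5-C2 and C6-C4. C5-N9 drops to a single bond, and C2-C4 drops to a single bond as well. On the product side N9 is neutral, and a five-membered ring runs through N9, C6, C4, C2 and C5. The two methyl groups stay on C2, the nitro group stays on C4, and the methyl group stays on C5. The path you are following runs through the exo transition state, with the nitro group as the reference group.

Two conventions now. Unless the sentence names something else, read every energy as electronic energy at B3LYP-D3(BJ)/def2-SVP in the gas phase and every barrier as measured from the complex of the two partners. And by bond order is meant the Wiberg bond order in the IAO basis.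

With those in hand, follow the path towards the product end. Where does the transition state lie? 23% of the stretch of the path in which the bonds change lies before the transition state. Keep your eye on C5 and C2, and on C6 and C4: at 23% of the stretch of the path in which the bonds change, the electronic energy at B3LYP-D3(BJ)/def2-SVP in the gas phase is 1.7 kcal/mol above the complex of the two partners, with C5-C2 at 2.42 Å (bond order 0.26), C6-C4 at 2.65 Å (0.16).

How high is the barrier? The calculation gives a 1.7 kcal/mol barrier above the complex of the two partners, in electronic energy at B3LYP-D3(BJ)/def2-SVP in the gas phase. Right beside it stands a 3.5 kcal/mol barrier above the complex of the two partners, in electronic energy at ωB97M-V/def2-TZVP//B3LYP-D3(BJ)/def2-SVP in the gas phase.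

How far on their way are the two forming bonds at the transition state? At the transition state the two forming bonds stand, on average, at 18% of their change in bond order; under 40% counts as early and over 60% as late, so it is early; the per cent of the stretch measures something else, the place on the way.

Do C5-C2 and C6-C4 change in one go or one after the other? Along the path C5-C2 changes before C6-C4. You can pin a place on each of them: C5-C2 is half changed at 41% of the stretch of the path in which the bonds change, and C6-C4 is half changed at 62% of that stretch. The path has a single stage.

Now return to the same two pairs, C5 with C2 and C6 with C4: at 76% of the stretch of the path in which the bonds change, the electronic energy at B3LYP-D3(BJ)/def2-SVP in the gas phase is 25.3 kcal/mol below the complex of the two partners, with C5-C2 at 1.66 Å (bond order 0.89), C6-C4 at 2.03 Å (0.68). Mind you, the point at 76% of that stretch is not the path's end: its energy stands 28.8 kcal/mol above the minimum at the product end of the path. For the step as a whole you have a reaction energy of -54.1 kcal/mol between the minima at the two ends of the path, in electronic energy at B3LYP-D3(BJ)/def2-SVP in the gas phase. With the geometries unchanged, a better level, ωB97M-V/def2-TZVP, gives this step a reaction energy of -62.7 kcal/mol.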